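Look at today's step on the board: `C[C:10](=[O:7])[CH:1]=[C:2]=[O:6].CC(C)[C:9](C)=[O:3]>>CC(C)[C@@:9]1(C)[O:7][C:10](C)=[CH:1][C:2](=[O:6])[O:3]1`. The forecaster pictured a four-atom unit running from O7 through C10 and C1 to C2, and it pictured C9 with O3 as the two-atom unit that would add across its ends. As drawn, from left to right, this step is a [4+2] cycloaddition of an alpha-oxoketene with a carbonyl compound to a 1,3-dioxin-4-one. Partner A is `C[C:10](=[O:7])[CH:1]=[C:2]=[O:6]`, which bears C1, C2, O6, O7 and C10, and partner B is `C[C:9](=[O:3])C(C)C`, which bears O3 and C9.

Read the drawing with me. In partner A, C10 carries a methyl group and is double-bonded to O7, C1 carries one hydrogen, and C2 stands between C1 and O6 with a double bond to each. In partner B, C9 carries a methyl group and an isopropyl group and is double-bonded to O3. The product holds a six-membered ring. Which bonds must form to close it? O7-C9 closes one side and C2-O3 closes the other. In the drawing, C10-C1 rises to a double bond, while O7-C10, C1-C2 and C9-O3 each drop to a single bond.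

How would the two new bonds share the work? The forecaster reasoned that the ring would close in a single event, with the two bonds out of step. It thought C2 would be strongly electrophilic because of its cumulated carbonyl and its conjugation to the acetyl group. O3 should therefore reach toward C2 first, and C2-O3 should be the short contact at the transition state. The forecaster expected O7 to be a mild nucleophile and C9 to be shielded by its methyl and isopropyl groups. O7-C9 should therefore stay long.

And the height of the barrier? The forecaster expected a moderate electronic barrier. It reasoned that two molecules combining into one ordered ring would pay an entropy price at room temperature. It thought the isopropyl group would add some further cost around C9. The forecaster judged that these costs would come on top of the electronic part of the free-energy barrier.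

Where on the path would the saddle point lie? The forecaster reasoned that a short C2-O3 contact and a long O7-C9 contact would average to roughly the midpoint. The forecaster concluded that the transition state would be central.

Now you can open the calculation. Start with the saddle point itself, the geometry at the top of the path. The calculation places a C2-O3 distance of 2.02 Å at the transition state. The forecast of 1.75 Å for C2-O3 is 0.27 Å shorter than the calculated value. Compare a C2-O3 distance of 1.38 Å at the product end of the path. And the other new bond? The optimised structure has an O7-C9 distance of 2.33 Å at the transition state. The forecast of 2.30 Å for O7-C9 is 0.03 Å shorter than the calculated value and counts as a hit. Beside it stands an O7-C9 distance of 1.45 Å at the product end of the path.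

Energies come next. What follows is free energy (harmonic, 1 atm) at ωB97M-V/def2-TZVP on geometries from B3LYP-D3(BJ)/def2-SVP in the gas phase wherever nothing else is named, with each barrier counted from the separated molecules. How much does each molecule pay to reach this geometry? The electronic distortion energy of partner B at B3LYP-D3(BJ)/def2-SVP in the gas phase, 1.8 kcal/mol, is smaller than that of partner A, 13.3 kcal/mol. What do the two get back from each other once they are in that shape? Here you have an electronic interaction energy of -19.4 kcal/mol between the two distorted partners at the transition state at B3LYP-D3(BJ)/def2-SVP in the gas phase.

Now the frontier orbitals. Partner B has the HOMO of partner B at -6.7 eV at B3LYP-D3(BJ)/def2-SVP. Partner A has the LUMO of partner A at -1.7 eV at B3LYP-D3(BJ)/def2-SVP. Which pairing lies closer? The gap from the HOMO of partner A to the LUMO of partner B at B3LYP-D3(BJ)/def2-SVP, 6.6 eV, is larger than the gap from the HOMO of partner B to the LUMO of partner A at B3LYP-D3(BJ)/def2-SVP, 5.0 eV.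

Where do the two ends of the path stand? Next comes a reaction energy in free energy (harmonic, 1 atm) between the separate, relaxed molecules of the two sides at ωB97M-V/def2-TZVP//B3LYP-D3(BJ)/def2-SVP in the gas phase that comes to -9.7 kcal/mol. How high is the climb in between? On the geometries optimised at B3LYP-D3(BJ)/def2-SVP, the saddle point's and those of the minima on both sides, the barrier in free energy (harmonic, 1 atm) above the separated molecules in the gas phase comes to 10.4 kcal/mol at B3LYP-D3(BJ)/def2-SVP, 14.8 kcal/mol at PBE0-D3(BJ)/def2-TZVP, 17.4 kcal/mol at ωB97X-D/6-311+G(d,p), 18.3 kcal/mol at ωB97X-D/def2-TZVP and 16.0 kcal/mol at ωB97M-V/def2-TZVP. The blind forecast of 27.0 kcal/mol for the barrier in free energy (harmonic, 1 atm) above the separated molecules at ωB97M-V/def2-TZVP//B3LYP-D3(BJ)/def2-SVP in the gas phase lies 11.0 kcal/mol over the calculated value.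

Now the bonds at the saddle point, and you need the convention for them. Bond orders are Wiberg bond orders in the IAO basis, at B3LYP-D3(BJ)/def2-SVP. Along partner A you read a bond order of 1.17 for C10-C1 at the transition state, a bond order of 1.67 for O7-C10 and a bond order of 1.47 for C1-C2. Next stand a bond order of 2.02 for C2-O6 and a bond order of 1.67 for C9-O3. And the two new bonds, how far have they come? You find a bond order of 0.10 for O7-C9 and a bond order of 0.25 for C2-O3. O7-C9 stands at 10% of its change in bond order, and C2-O3 stands at 25% of its change in bond order. The two forming bonds have made 18% of their change in bond order on average. You also get a synchronicity of 0.59 at the transition state. The blind forecast that the transition state would be central does not hold: the transition state is early.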